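`CC[B:9](CC)[CH2:6][C:7](c1cccnc1)=[O:4]`

What barrier does the calculation give for the step below, and what does its place among the steps of its class say for a next step? Two ethyl groups sit on the boron atom B9, and a pyridine ring sits on the carbonyl carbon C7, attached through a ring carbon that is separated from the ring nitrogen by one further carbon: `CC[B:9](CC)[CH2:6][C:7](c1cccnc1)=[O:4]>>CC[B:9](CC)[O:4][C:7](c1cccnc1)=[CH2:6]`. The step drawn here, read from left to right, is a 1,3-shift of boron from carbon to oxygen in an alpha-boryl ketone. In the reactant, B9 is three-coordinate, with C6 as its third substituent. C6 is a methylene carbon with two hydrogens, and it stands between B9 and C7. O4 is the carbonyl oxygen on C7. The four reacting atoms form an open chain, B9, C6, C7, O4, with boron and oxygen at its two ends. The B9-C6 bond breaks and the new B9-O4 bond forms in the same step, while C6-C7 rises to a double bond and C7-O4 drops to a single bond. In the product, B9 bears O4 in place of C6, and C6 is a terminal methylene carbon. On geometries from B3LYP-D3(BJ)/def2-SVP throughout: electronic energies in the gas phase, with barriers from the reactant at its lowest located minimum. +2.0 kcal/mol: by so much this step's barrier moves from B3LYP-D3(BJ)/def2-SVP, 8.7 kcal/mol, to B3LYP-D3(BJ)/def2-TZVP, 10.7 kcal/mol. The moves of 88 steps computed alike in its class have the median +1.4 kcal/mol; eight of ten are found in the span from +0.6 kcal/mol to +1.8 kcal/mol: this step lies over the upper end of that span. For a next step computed alike, put the B3LYP-D3(BJ)/def2-TZVP barrier at the B3LYP-D3(BJ)/def2-SVP barrier plus the class's median, allowance 0.8 kcal/mol: for eight of ten or more of the counted steps the allowance was enough. This step's own barriers, 8.7 kcal/mol at B3LYP-D3(BJ)/def2-SVP and 10.7 kcal/mol at B3LYP-D3(BJ)/def2-TZVP, differ by 2.0 kcal/mol; counting the median in, the sum is 10.1 kcal/mol, the distance 0.6 kcal/mol: within the allowance; the allowance is the longer of the span's two sides from the median, so a step beyond the end nearer the median can still lie within the allowance. This step is itself among the 88 steps counted.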